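The step in question: `[Rh+2:5]<-1<-2<-3<-4(<-[c-]5([c]4([c]3([c]1(C)[c]25C)C)C)C)(<-[n:2]1c(cc(n2nccc21)NCc1ccncc1)-c1[cH:1]cccc1)[O:6]C(=[O:3])C(C)(C)C>>[Rh+2:5]<-1<-2<-3<-4<-5([c:1]6c(-c7cc(n8nccc8[n:2]75)NCc5ccncc5)cccc6)(<-[c]5([c]4([c]1(C)[c]3(C)[c-]25C)C)C)<-[O:6]=C([OH:3])C(C)(C)C`

Start at the far end of the drawing, on the pyridine ring, and follow its methylene group to the amine nitrogen. That nitrogen sits on a six-membered ring fused to a five-membered ring with two adjacent nitrogens. Further along the six-membered ring, N2 reaches the metal, and the carbon bonded to N2 carries a phenyl ring whose ortho carbon C1 holds H1. In the starting complex Rh5 carries pentamethylcyclopentadienyl and pivalate. The carboxylate sits on the metal through O6, its other oxygen O3 stays free, and a tert-butyl group hangs from the carboxyl carbon. The step is a carbon-hydrogen cleavage at rhodium in which a bound carboxylate takes the hydrogen. By the drawing, Rh5-C1 and H1-O3 form, and C1-H1 breaks. A neural network potential named OrbMol v2 yielded coordinates and energies. The complex is a cation with one charge, taken without a counterion. Opening the carboxylate chelate comes before this step and is not in the barrier.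

The forecaster pictured a crowded, electron-rich but cationic metal, with O3 swinging towards H1 while the open site took C1 in one concerted six-membered transfer. The forecaster saw the structures, the kind of step and a remark on the starting form, and no number. It reasoned that pivalate was a fairly strong base, helped by its electron-donating tert-butyl group, and that the positive metal acidified the approaching carbon-hydrogen bond, and both factors favoured a modest barrier. Against that it counted the aryl ring's twist towards the plane of the fused heterocycle, which the crowded methylated ring resisted, the strong metal-oxygen bond at the start, and the absence of any surrounding medium to stabilise charge. For the product it weighed a strong metal-aryl bond and a five-membered chelate against ring strain and the lost metal-carboxylate bond, with the neutral acid held weakly through its carbonyl oxygen, and it pictured the end as almost level with the start, a little uphill. At the transition state it placed the metal-carbon bond as almost formed and the carbon-hydrogen bond as clearly stretched, with the proton somewhat nearer C1 than O3.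

Take the hydrogen first. In the reactant form C1-H1 is 1.10 Å, at the transition state 1.34 Å. For C1-H1 at the saddle the guess stood at 1.31 Å, 0.03 Å too short. At the transition state H1-O3 is 1.33 Å, in the product form 0.98 Å. At the saddle point the angle C1-H1-O3 comes to 163°. Now the metal. Rh5-C1 passes from 2.66 Å through 2.23 Å at the transition state to 2.04 Å. The forecast of 2.19 Å for Rh5-C1 at the saddle point ended up 0.04 Å too short. Rh5-N2 measures 2.10 Å at the transition state, against 2.11 Å in the reactant form and 2.08 Å in the product form. In the reactant form Rh5-O6 is 2.04 Å, at the transition state 2.09 Å, in the product form 2.18 Å. The new ring through Rh5, N2 and C1 has five members. The angle N2-Rh5-C1 is 76° at the saddle and 78° in the product form. At the saddle point the angle O6-Rh5-C1 comes to 102°.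

OrbMol v2 approximates ωB97M-V/def2-TZVPD, and a small network taught at this level on similar steps corrected the electronic energies. Electronic energies contain no zero-point energy, while a hydrogen moves in this step. Barriers count from the first minimum, as gas-phase electronic energy. The path passes through a saddle point 6.8 kcal/mol above the start. The barrier belongs to one initial conformer. The guess for the barrier, 15.0 kcal/mol, came out 8.2 kcal/mol too high. Counted from the start, the final form is 9.1 kcal/mol lower. The guess for end minus start, 1.0 kcal/mol, was 10.1 kcal/mol too high. The product form faces a barrier that comes to 15.9 kcal/mol for the way back. Just this one step of the cycle was calculated.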